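Start with the bonds in `C[C@H:8]1[C:4](=O)[CH:2]=[C:7]1CC#N>>C/[CH:8]=[C:7](\CC#N)[CH:2]=[C:4]=O`, and ask yourself which of them have to change. C4-C8 has to break, and that opens the ring. Does anything form between atoms that were apart? No: the drawing shows no such bond. What you see instead is a shift of the double bonds. C2-C7 drops to a single bond. C7-C8 rises to a double bond. C4-C2 rises to a double bond.

Now read the reactant. It is a four-membered ring of C8, C4, C2 and C7. C4 bears the carbonyl oxygen, C8 bears the methyl group and a hydrogen, C2 bears a hydrogen, and C7 bears a methylene that carries the cyano group. In the product you have an open chain, with the methyl group on C8, the cyano arm on C7, and double bonds from C4 to both C2 and oxygen. As drawn, from left to right, this step is an electrocyclic ring opening of a cyclobutenone to a vinylketene.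

The saddle point and the minima on both sides were optimised at B3LYP-D3(BJ)/def2-SVP, and each other level you meet here is a single point on those geometries. Two questions are open. How high is the barrier to this opening? And how far does that number differ from level to level?

What follows is electronic energy at B3LYP-D3(BJ)/def2-SVP in the gas phase, with each barrier counted from the reactant at its lowest located minimum, wherever nothing else is named. For the opening of the ring, the calculation starts you with a barrier that comes to 25.3 kcal/mol in electronic energy above the reactant at its lowest located minimum at B3LYP-D3(BJ)/def2-SVP in the gas phase. What does the next level say? You get a barrier that comes to 29.4 kcal/mol in electronic energy above the reactant at its lowest located minimum at M06-2X/6-31G(d)//B3LYP-D3(BJ)/def2-SVP in the gas phase. A further single point brings a barrier that comes to 26.9 kcal/mol in electronic energy above the reactant at its lowest located minimum at PBE0-D3(BJ)/def2-TZVP//B3LYP-D3(BJ)/def2-SVP in the gas phase. The remaining one gives you a barrier that comes to 28.8 kcal/mol in electronic energy above the reactant at its lowest located minimum at ωB97M-V/def2-TZVP//B3LYP-D3(BJ)/def2-SVP in the gas phase.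

Now look at the open chain against the ring. Where does the product stand? On the geometry's own level you have a reaction energy of -3.4 kcal/mol in electronic energy between the reactant and the product, each at its lowest located minimum at B3LYP-D3(BJ)/def2-SVP in the gas phase. The next single point brings a reaction energy of -0.1 kcal/mol in electronic energy between the reactant and the product, each at its lowest located minimum at M06-2X/6-31G(d)//B3LYP-D3(BJ)/def2-SVP in the gas phase. After that you meet a reaction energy of -0.4 kcal/mol in electronic energy between the reactant and the product, each at its lowest located minimum at PBE0-D3(BJ)/def2-TZVP//B3LYP-D3(BJ)/def2-SVP in the gas phase. The list closes with a reaction energy of -0.6 kcal/mol in electronic energy between the reactant and the product, each at its lowest located minimum at ωB97M-V/def2-TZVP//B3LYP-D3(BJ)/def2-SVP in the gas phase.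

Back to the saddle point, then, and to the second question. How large is each step away from the geometry's own level? Take the levels in the same sequence as before. Going from B3LYP-D3(BJ)/def2-SVP to M06-2X/6-31G(d)//B3LYP-D3(BJ)/def2-SVP, in electronic energy in the gas phase, raises the barrier, counted from the reactant at its lowest located minimum, by 4.1 kcal/mol. For the next one, going from B3LYP-D3(BJ)/def2-SVP to PBE0-D3(BJ)/def2-TZVP//B3LYP-D3(BJ)/def2-SVP, in electronic energy in the gas phase, raises the barrier, counted from the reactant at its lowest located minimum, by 1.6 kcal/mol. And for the remaining one, going from B3LYP-D3(BJ)/def2-SVP to ωB97M-V/def2-TZVP//B3LYP-D3(BJ)/def2-SVP, in electronic energy in the gas phase, raises the barrier, counted from the reactant at its lowest located minimum, by 3.5 kcal/mol.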